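`C[C:4](=[CH2:2])[C:3](C)=[O:6].C1[CH:7]=[CH:5]1`

Notes to self on this one. The bonds change around a ring of six reacting atoms at the saddle point, running C2, C4, C3, O6, C5, C7 and back to C2, and the shape there is endo; the step as drawn is `C[C:4](=[CH2:2])[C:3](C)=[O:6].C1[CH:7]=[CH:5]1>>C[C:4]1=[C:3](C)[O:6][C@@H:5]2C[C@@H:7]2[CH2:2]1`.

As drawn, from left to right, this step is a hetero-Diels-Alder reaction of a heterodiene with an alkene.

Now the molecules. The left-hand one is an enone: the ketone carbon C3 carries a methyl group and the oxygen O6, and it is joined to C4, which carries a second methyl group and is double-bonded to the terminal methylene carbon C2. The heterodiene is therefore the run O6, C3, C4, C2: two double bonds linked through the single bond between C3 and C4. The right-hand molecule is cyclopropene. C7 and C5 are its two doubly bonded carbons, each with one hydrogen, and the remaining atom of the three-membered ring is an unlabelled methylene carbon bonded to both.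

What sits at the reacting atoms: the two end atoms of the heterodiene carry no substituent, O6 being the bare carbonyl oxygen and C2 having its two hydrogens. Both methyl groups stand on the inner atoms, one on C3 and one on C4. On the alkene side, C5 and C7 bear hydrogen alone, with the ring methylene next to both.

Two bonds form, and each joins the two molecules. C2-C7 forms between the terminal methylene carbon of the enone and one alkene carbon of cyclopropene. O6-C5 forms between the carbonyl oxygen and the other alkene carbon. No bond breaks outright as drawn; the other four changes are changes of order. C4-C3 rises to a double bond. C2-C4 drops to a single bond. C3-O6 drops to a single bond. C7-C5 drops to a single bond and remains as the edge shared by the two rings of the product.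

The product has a six-membered ring of C4, C3, O6, C5, C7 and C2, fused through C5 and C7 to a three-membered ring. Its new double bond carries the two methyl groups, one on each carbon, and no hydrogen. C2 is now a ring methylene between C4 and C7.

At B3LYP-D3(BJ)/def2-SVP in the gas phase: electronic energies, counted from the complex of the two partners; a bond's progress is the share made of its change in Wiberg bond order between the path's two ends. 11.4 kcal/mol up to the saddle point, -50.0 kcal/mol from end to end of the path. At the saddle point C2-C7 measures 2.11 Å (bond order 0.39) and O6-C5 measures 2.25 Å (bond order 0.22). The 165 steps of its class, computed alike, have a median of 35% for how far the two forming bonds have come at the saddle point, and eight of ten lie between 28% and 42%; here it is 30% on the mean: this step lies inside that span. Halved at the median of their reaction energies, -29.0 kcal/mol, these steps show a median of 30% at the saddle points of the more downhill half and of 39% in the other half: in this class the bonds have come less far at the saddle points of the more downhill steps; this step is of the more downhill half. Three classes computed alike, in the order of their median reaction energies, each with that median and with the median of how far the bonds have come at its saddle points: 3,848 steps of the kind a Diels-Alder reaction: -34.9 kcal/mol, 35%; this step's own class, 165 steps: -29.0 kcal/mol, 35%; 54 steps of the kind an ester pyrolysis (syn elimination of an acid from a carboxylic or carbonic ester): +9.6 kcal/mol, 53%. Of every 100 steps of this step's class 63 have the bond in C2-C7's place further along at the saddle point, 0 the one in O6-C5's place, and in 37 the two are level or no call can be made; in this step C2-C7 is the further along. Eight of ten or more of the steps of this step's class keep within 7 points of its median; allow for as much on a next step of the class; less far the more downhill that next step is.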